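Student: How close can a forecast from the bare structures come to the calculated barrier and the transition state of this step?

Tutor: Start with what the forecaster could see, and what it could not. It had the two structures, the list of bonds that change, the level and the medium, and it had no number of the calculation. The step as drawn is `NC[C:5]#[N:4].C[CH:9]([C:2](=O)O)[CH3:8]>>C[CH:9]=[CH2:8].NC/[C:5](=[N:4]/[H])[C:2](=O)O`. Partner A is `C[CH:9]([CH3:8])[C:2](=O)O`, which bears C2, H8, C8 and C9, and partner B is `[N:4]#[C:5]CN`, which bears N4 and C5.

Let us read the drawing the way the forecaster could. In partner A, C9 carries the carboxyl carbon C2 and two methyl carbons, and one of those is C8, which holds H8. In partner B, C5 is triple-bonded to N4, and its other neighbour is a methylene carbon with an amino group. Across the arrow, C2-C5 forms and H8-N4 forms, while C9-C2 breaks and C8-H8 breaks. C9-C8 rises to a double bond, and C5-N4 passes from the triple bond drawn on the left to the double bond drawn on the right. The reacting atoms C2, C5, N4, H8, C8 and C9 form a ring of six atoms at the transition state.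

The forecaster pictured a cyclic transfer of the ene kind. The forecaster reasoned that breaking two strong sigma bonds and giving up pi bonding in the cyano group would be costly. The forecaster judged the cyano group a poor partner for such a transfer. The forecaster argued that nothing on the acid would activate the carbon-carbon cleavage and that the amino group would be too remote to help. The forecaster concluded that the barrier should stand above the range of ordinary pericyclic steps. C2-C5 should be only partly made at the transition state, since the forecaster expected carbon-carbon formation to trail in transfers of this kind. H8 should stand roughly midway between C8 and N4. The forecaster assumed that bond making and bond breaking would both have advanced a good way. The forecaster concluded that the transition state should sit near the middle of the path.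

Now we turn to the calculation. What follows is electronic energy at ωB97M-V/def2-TZVP on geometries from B3LYP-D3(BJ)/def2-SVP in the gas phase wherever nothing else is named, with each barrier counted from the complex of the two partners. The path runs in one stage.

How do the frontier orbitals of the two partners line up? The gap from the HOMO of partner A to the LUMO of partner B at B3LYP-D3(BJ)/def2-SVP, 7.8 eV, and the gap from the HOMO of partner B to the LUMO of partner A at B3LYP-D3(BJ)/def2-SVP, 7.6 eV, are about the same.

What does it cost to bring each partner into its shape at the transition state? The electronic distortion energy of partner A at B3LYP-D3(BJ)/def2-SVP in the gas phase, 69.6 kcal/mol, is larger than that of partner B, 26.3 kcal/mol. Next comes an electronic interaction energy of -31.8 kcal/mol between the two distorted partners at the transition state at B3LYP-D3(BJ)/def2-SVP in the gas phase. The 69.6 kcal/mol of electronic energy to distort partner A, the 26.3 kcal/mol of electronic energy to distort partner B and the electronic interaction energy of -31.8 kcal/mol between them add up to the barrier of 64.1 kcal/mol in electronic energy above the separated molecules at B3LYP-D3(BJ)/def2-SVP in the gas phase.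

The climb for this step comes out as an 85.4 kcal/mol barrier in electronic energy above the complex of the two partners at ωB97M-V/def2-TZVP//B3LYP-D3(BJ)/def2-SVP in the gas phase. The blind forecast of 68.0 kcal/mol for the barrier in electronic energy above the complex of the two partners at ωB97M-V/def2-TZVP//B3LYP-D3(BJ)/def2-SVP in the gas phase lies 17.4 kcal/mol under the calculated value. The step as a whole comes with a reaction energy in electronic energy between the minima at the two ends of the path at ωB97M-V/def2-TZVP//B3LYP-D3(BJ)/def2-SVP in the gas phase that comes to 23.9 kcal/mol.

Now look at the geometry, beginning with the new carbon-carbon bond. The optimised structure has C2-C5 at 1.67 Å at the transition state, against C2-C5 at 1.52 Å at the product end of the path. The blind forecast of 2.05 Å for C2-C5 at the transition state is 0.38 Å longer than the calculated value.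

The new bond to hydrogen comes next. Here the structure has H8-N4 at 1.20 Å, against H8-N4 at 1.03 Å at the product end of the path. The blind forecast of 1.35 Å for H8-N4 at the transition state is 0.15 Å longer than the calculated value.

Then there are the two bonds that break. The carbon-carbon one starts from C9-C2 at 1.52 Å at the reactant end of the path and stands at C9-C2 at 1.75 Å at the transition state. The one to hydrogen starts from C8-H8 at 1.10 Å at the reactant end of the path and stands at C8-H8 at 1.39 Å at the transition state.

To say how far each bond has come, we need one more convention: the charges are IAO charges and the bond orders are of Wiberg's kind, in the IAO basis, at B3LYP-D3(BJ)/def2-SVP. C2-C5 has covered 73% of the way to its product bond order at the transition state, and H8-N4 has covered 62% of the way to its product bond order. The forecaster's guess that carbon-carbon formation would trail does not hold: by this measure C2-C5 is ahead of H8-N4. C9-C2 has covered 32% of the way to its product bond order, and C8-H8 has covered 63% of the way to its product bond order. The two bonds that only change their order show a bond order of 1.24 for C9-C8 and a bond order of 2.13 for C5-N4.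

And the charge between the partners? Partner A has taken up 0.03 e of charge at the transition state, and partner B has given up 0.03 e of charge at the transition state.

Back to the four bonds that form and break. On average the four forming and breaking bonds stand at 57% of their change in bond order at the transition state. The step has a synchronicity of 0.85 at the transition state. As to the place of the transition state on the path, the blind forecast that the transition state would be central holds: the transition state is central.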